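Start with the groups on the reacting carbons, as drawn: `Cl/[CH:9]=[CH:7]\[CH:4]=[CH2:3].O=C/[CH:6]=[CH:8]/Cl>>O=C[C@H:6]1[C@@H:9](Cl)[CH:7]=[CH:4][CH2:3][C@@H:8]1Cl`. As drawn, from left to right, this step is a Diels-Alder reaction. The diene `[CH2:3]=[CH:4]/[CH:7]=[CH:9]\Cl` is a chain of four carbons with a chlorine on C9 at one end and a bare methylene, C3, at the other. Across the C7-C9 double bond, that chlorine stands cis to C4. The inner carbons C7 and C4 carry only hydrogen. The dienophile `O=C/[CH:6]=[CH:8]/Cl` has a formyl group on C6 and a chlorine on C8, and these two groups stand trans across the C8-C6 double bond. Two bonds form: C3-C8 joins the methylene end to the chlorine-bearing carbon of the dienophile, and C9-C6 joins the chlorine-bearing end of the diene to the formyl-bearing carbon. C7-C9, C3-C4 and C8-C6 each drop to a single bond, and C4-C7 rises to a double bond. New in `O=C[C@H:6]1[C@@H:9](Cl)[CH:7]=[CH:4][CH2:3][C@@H:8]1Cl` is a six-membered carbon ring, in which C8 and C9 each bear a chlorine, C6 bears the formyl group and C3 is a methylene. At the saddle point the reacting atoms form a ring of six atoms; the shape is exo, with formyl as the reference group, and s-cis at the carbonyl group on C6. The two barriers are taken from the separated molecules; one level serves throughout, B3LYP-D3(BJ)/def2-SVP, for geometries and harmonic frequencies too; free energies are for ideal gases at 1 atm each, 298.15 K; in this class two molecules meet at the saddle point. To reach a free energy of activation the electronic barrier is corrected for zero-point energy, for thermal enthalpy and, through minus the temperature times its change, for entropy. This step's barrier: 19.3 kcal/mol in electronic energy, 34.0 kcal/mol in free energy; the correction is +14.7 kcal/mol. At the saddle point the two partners travel and tumble as one body; the free motion that is lost shows in the entropy term, +14.1 kcal/mol by itself. Over 3,917 counted steps of the class: a median correction of +15.0 kcal/mol, +14.2 kcal/mol to +15.8 kcal/mol for four in five; this step's correction lies inside that range. A margin of 0.8 kcal/mol around the electronic barrier plus 15.0 kcal/mol took in at least four in five of these steps: keep it for a further step. Checked on this step itself: 34.3 kcal/mol from the rule, 34.0 kcal/mol from the calculation, a distance of 0.3 kcal/mol, inside the margin. This step's electronic barrier is better taken from ωB97M-V/def2-TZVP, which on the same geometries gives 27.3 kcal/mol.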